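`c1cc([C+]([CH:4]=[CH2:9])[CH:8]=[CH2:7])co1>>c1cc(C2=[CH:8][CH2:7][CH2:9][CH+:4]2)co1`

`c1ccc([C+]([CH:4]=[CH2:9])[CH:8]=[CH2:7])cc1>>c1ccc(C2=[CH:8][CH2:7][CH2:9][CH+:4]2)cc1`

Each of the two reactions drawn here, read from left to right, is a 4 pi electrocyclic ring closure of a pentadienyl cation.

The 3-furyl member and the phenyl member share one reacting skeleton: a central carbon with a formal positive charge carries two vinyl arms, one made of C4 and C9, the other of C8 and C7. C4 and C8 are bonded directly to the central carbon, and C9 and C7 are the terminal methylene carbons. In both reactions the new bond C9-C7 forms between these two ends. The C9-C4 double bond drops to a single bond, and the C8-C7 double bond drops to a single bond. No bond is drawn as breaking. The one group that is changed stands on the central carbon: the 3-furyl member carries a furan ring of four carbons and one oxygen, bonded through a carbon with no direct bond to the oxygen, and the phenyl member carries a benzene ring of six carbons. The central carbon takes no part in the new bond; it is adjacent to C4 and C8, and C9 and C7 lie two bonds away from it. Each product is a cation that holds a five-membered carbon ring, with the changed group bonded to one ring carbon. As drawn, a double bond joins that carbon to C8, and the formal positive charge stands on C4.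

No structure is optimised anew in the solvent model: the geometries are the gas-phase ones; gaps of 1.0 kcal/mol or less are left uncalled; the numbers compared are electronic energies at B3LYP-D3(BJ)/def2-SVP; the zero of both barriers is the reactant at its lowest located minimum.

In the gas phase the barrier is 16.1 kcal/mol for the 3-furyl member and 13.9 kcal/mol for the phenyl member: the phenyl member has the lower barrier, by 2.2 kcal/mol.

For the 3-furyl member the barrier in a conductor-like polarizable continuum model of acetonitrile is 12.5 kcal/mol, for the phenyl member it is 9.6 kcal/mol; the gap is 2.9 kcal/mol, and the lower barrier is the phenyl member's.

The change from the gas phase to the conductor-like model of acetonitrile moves the 3-furyl member's barrier by -3.6 kcal/mol and the phenyl member's by -4.3 kcal/mol; the gap, the phenyl member's barrier less the 3-furyl member's, goes from -2.2 kcal/mol to -2.9 kcal/mol: a move of 0.7 kcal/mol.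

Among 44 counted pairs that 31 reactions of the class form, the median size of a barrier's move is 2.4 kcal/mol, that of a gap's move 1.4 kcal/mol; 2.2 kcal/mol or less is the move of eight gaps in ten; among the 39 pairs with a called gap in the gas phase the order is the same in the conductor-like model of acetonitrile for 34, the other way round for none and too close to call for 5; this pair is among those counted.

Should a further pair of this class come up, the gap in the conductor-like model of acetonitrile is estimated as the gap in the gas phase, plus or minus 2.2 kcal/mol in eight cases of ten; against a gap's 1.4 kcal/mol, a barrier's own median move is 2.4 kcal/mol: more, but not twice as much; these numbers are on the change of medium alone, not on how true the continuum model is.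

Worked on this pair: a move of 0.7 kcal/mol, within the allowance of 2.2 kcal/mol; the phenyl member has the lower barrier in the gas phase and in the conductor-like model of acetonitrile alike: the order holds.

How often such an estimate holds was counted on some computed cases of the class; for further cases it may hold less often.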